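A: How high is the barrier in this amide?

B: Turn to the drawing before any answer. `C(=C\c1cc(c(cc1)O)O)/C(N1CC[CH2:5][N:7]([CH2:4][C@@H]1C(NO)=O)[C:2](=[O:3])[c:6]1cccc[cH:1]1)=O`

A: I read C2-N7 as the moving part. C2 carries O3 and the phenyl ring through C6, and N7 sits in the diazepane ring between the methylenes C4 and C5.

B: Yes. C4 leads to the ring carbon bearing the hydroxamic acid, and C5 belongs to the propylene stretch that runs to the other ring nitrogen. That nitrogen carries an acryloyl chain ending in a dihydroxyphenyl ring, and this chain stays out of the motion. What happens here is a turn about the carbon-nitrogen bond of a tertiary amide.

A: Where do the figures come from?

B: Both energies and geometries rest on OrbMol v2 (a neural network potential).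

A: A forecast was made from the drawing alone, before any figure existed. Here is its reasoning.

The forecaster began from an ordinary tertiary amide and reasoned that turning about C2-N7 broke the conjugation between nitrogen and the carbonyl. It judged that the aryl group already fed the carbonyl and competed with nitrogen, which weakened what the rotation had to break. It also saw strain between the aryl group and the ring methylenes in the start form, and it reckoned that this strain eased at the saddle, pulling the barrier further below the ordinary value. The flexible ring appeared to let nitrogen pyramidalise at the saddle, while the tether and nearby polar groups seemed to add some drag, perhaps with hydrogen bonds shifting along the way. It took the end states as rotamers differing only in which methylene faced O3, and it decided that bringing the phenyl ring toward the crowded stereocentre cost a little energy. Finally, it pictured the axis stretching at the saddle as its double-bond character went.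

B: Now the calculation. Gas-phase electronic energy is meant, counted from the starting minimum.

A: And the answer?

B: It gives a 14.8 kcal/mol barrier.

The barrier rests on one starting conformer.

B: The guess of 14.0 kcal/mol for the barrier ended up 0.8 kcal/mol too low.

A: What about the way the motion ends?

B: It finds 12.5 kcal/mol for the reverse step. The second minimum sits 2.3 kcal/mol above the first. On the end minus the start the forecaster gave 1.0 kcal/mol, which is 1.3 kcal/mol too low. The side of O3 is held by C4 in the first minimum and by C5 in the second minimum.

A: What happens along the axis itself?

B: In the first minimum C2-N7 is 1.36 Å, at the saddle point 1.44 Å, in the second minimum 1.38 Å. On the axis at the saddle point the forecaster named 1.45 Å, which is 0.01 Å too long. In the first minimum C2-O3 is 1.23 Å, at the saddle point 1.21 Å, in the second minimum 1.22 Å. The total of the bond angles around N7 goes from 360° in the first minimum to about 335° at the saddle and to 354° in the second minimum.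

A: And the torsions about it?

B: The torsion angle O3-C2-N7-C4 passes from about 0° in the first minimum to 62° in the transition structure and to about -155° in the second minimum. At the saddle point the dihedral angle O3-C2-N7-C5 comes to -63°; it is about -170° in the first minimum and about 0° in the second minimum. At the transition state C4 and C5 straddle the carbonyl plane and lean toward O3.

A: Does the phenyl ring stay still?

B: The group joined through C2-C6 turns as well. The twist about C2-C6 (zero when flat) goes from about 65° in the first minimum to about 20° in the transition state and to about 45° in the second minimum.

A: What stands behind these energies?

B: The potential mimics ωB97M-V in def2-TZVPD.

A: Was there another way over the top?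

B: Just one of the two paths over the top was followed.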